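`C[C@@H:1]1[C:9](=O)[CH:4]=[C:2]1Cl>>C/[CH:1]=[C:2](/Cl)[CH:4]=[C:9]=O`

`CO[C:2]1=[CH:4][C:9](=O)[C@@H:1]1C>>CO/[C:2]([CH:4]=[C:9]=O)=[CH:1]/C`

One class holds both reactions shown: taken from left to right as drawn, either one is an electrocyclic ring opening of a cyclobutenone to a vinylketene.

In both the chloro member and the methoxy member, the left-hand side is a four-membered carbon ring that carries a ring ketone and a methyl group. In each, the ring atoms run C1, C9, C4, C2 and back to C1: C1 bears the methyl group, C9 the carbonyl oxygen, and C4 and C2 are joined by the ring double bond. The right-hand side of each is an open chain, the vinylketene, with the methyl group on C1 at one end and the ketene oxygen on C9 at the other. In both, C9-C1 breaks, C4-C2 drops to a single bond, C2-C1 rises to a double bond and C9-C4 rises to a double bond. The one group changed stands on C2: a chloro group in the chloro member, a methoxy group in the methoxy member. On both sides of each reaction it sits on C2, an atom whose bonds change, and C2 is bonded to C1, one end of the broken bond.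

Reactants and products keep their gas-phase structures, and the solvent model is applied to these in a single-point calculation; the reaction energies compared are electronic ones, from the single level B3LYP-D3(BJ)/def2-SVP; a difference of 1.0 kcal/mol or less is too close to call; above that, the lower reaction energy is the more negative or less positive one; one definition serves both members: right-hand side less left-hand side, taken between the reactant and the product, each at its lowest located minimum.

In the gas phase the reaction energy of the chloro member is -3.3 kcal/mol and that of the methoxy member 2.2 kcal/mol, so that the chloro member lies 5.5 kcal/mol lower.

Taken in a conductor-like polarizable continuum model of acetonitrile, the reaction energy is -2.1 kcal/mol in the chloro member's case and 5.5 kcal/mol in the methoxy member's: the chloro member is lower in reaction energy by 7.6 kcal/mol.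

Run the methoxy member's reaction forwards and the chloro member's backwards, on paper: the energy of that exchange is the methoxy member's reaction energy less the chloro member's.

Putting the conductor-like model of acetonitrile in place of the gas phase shifts the chloro member's reaction energy by +1.2 kcal/mol and the methoxy member's by +3.3 kcal/mol; the difference was +5.5 kcal/mol and becomes +7.6 kcal/mol: a change of 2.1 kcal/mol.

The count for this class covers 275 pairs built from 256 reactions: signs aside, the median is 1.8 kcal/mol for a reaction energy's shift and 0.5 kcal/mol for a difference's change, and 1.0 kcal/mol bounds the change in eight pairs out of ten; for the 198 pairs that can be ranked in the gas phase, the ranking in the conductor-like model of acetonitrile is the same in 184, reversed in none and too close to call in 14; this pair was itself counted.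

If a further pair from the class is to be judged, take the difference in the conductor-like model of acetonitrile to be its value in the gas phase: within 1.0 kcal/mol of that value eight times out of ten; the ranking is kept in 184 of 198 ranked pairs; for a single reaction energy the median shift is 1.8 kcal/mol, two times the difference's 0.5 kcal/mol or more; the 1.0 kcal/mol reflects how the differences scatter, not how accurate the continuum model is.

Carried over unchanged, this pair's difference would be off by 2.1 kcal/mol, outside the 1.0 kcal/mol allowed; the ranking is the same both times: the chloro member lies lower in the gas phase and in the conductor-like model of acetonitrile.

How often such an estimate holds was counted on some computed cases of the class; for further cases it may hold less often.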